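`[Pd:6]([Br:1])(<-[C:5]1N(C=CN1c1c(cc(C)cc1C)C)c1c(C)cc(cc1C)C)[CH2:3][CH2:4]c1c(c(cc(c1)Cl)/C=N/CCSCc1ccccc1Cl)O`

The organic partner is an alkyl chain held on Pd6 through C3; its next carbon, C4, carries H4 and a phenol ring that bears a chlorine and an imine arm ending in a thioether and a chlorobenzyl group. That arm stays remote from Pd6 at both ends of the step: `[Pd:6]([Br:1])(<-[C:5]1N(C=CN1c1c(cc(C)cc1C)C)c1c(C)cc(cc1C)C)[CH2:3][CH2:4]c1c(c(cc(c1)Cl)/C=N/CCSCc1ccccc1Cl)O>>[PdH:6]<-1(<-[CH:4](c2c(c(cc(c2)Cl)/C=N/CCSCc2c(Cl)cccc2)O)=[CH2:3]1)(<-[C:5]1N(c2c(C)cc(C)cc2C)C=CN1c1c(C)cc(C)cc1C)[Br:1]`. The drawing shows a beta-hydride elimination at palladium. In the starting complex Pd6 carries a dimesityl imidazolylidene carbene and bromide. The origin of geometries and energies is a neural network potential named OrbMol v2. An arrow in the drawing shows a ligand atom that lends electrons to the metal, and neighbouring carbons with arrows are held side-on as one unit. At the start H4 and C4 are held by Pd6 in an agostic contact, which the drawing does not show. This is a single step of the cycle, from a complex treated as formed. In the drawing Pd6-H4 forms while C4-H4 breaks; C4 joins Pd6 as part of the bound alkene. At the start C3 stands across Pd6 from C5, at the end the former H4 from Br1, and no rearranged form was computed.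

The forecaster saw the drawing, the kind of step and a note on the starting form, and no number. It reasoned that the C4-H4 bond already leaned into the open site on Pd6, leaving only a short slide of H4 from carbon to metal and a small barrier. The electron-rich carbene at C5 made Pd6 a good donor into the antibonding orbital of the breaking bond, which favoured cleavage, yet the new alkene had to take the site opposite that strong donor, where it was held only moderately. H4 was placed opposite the bromide, a comfortable seat for a strongly donating hydride. The aryl group on C4 was taken to help by stabilising the developing styrene-type alkene, at the price of some bulk against the mesityl walls of the carbene, and the remote imine, thioether and hydroxyl groups were set aside. A strong agostic contact at the start and a crowded, weakly held alkene at the end pointed to a slightly uphill step. The barrier was then put only a little above the product, giving a late saddle with Pd6-H4 almost a finished hydride bond and C4-H4 well stretched.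

The calculation is best read by following the migrating hydrogen first. C4-H4 is 1.18 Å in the starting form and 1.64 Å at the top of the barrier. The guess for C4-H4 in the transition state, 1.50 Å, ended up 0.14 Å too short. Pd6-H4 is 1.57 Å at the top of the barrier and 1.54 Å in the final form. The forecast of 1.60 Å for Pd6-H4 at the saddle came out 0.03 Å too long. The carbon frame and the remaining ligands come next. Pd6-C4 is 2.34 Å in the starting form and 2.24 Å at the top of the barrier. Pd6-C3 is 2.00 Å in the starting form, 2.10 Å at the top of the barrier and 2.27 Å in the final form. In the starting form C3-C4 is 1.49 Å, at the top of the barrier 1.41 Å, in the final form 1.36 Å. Pd6-C5 moves from 2.13 Å through 2.07 Å at the top of the barrier to 1.99 Å. At the top of the barrier Pd6-Br1 stands at 2.52 Å; it is 2.46 Å in the starting form and 2.57 Å in the final form. From the geometries the account turns to the energies. OrbMol v2 imitates ωB97M-V/def2-TZVPD; a small network taught at this level on like steps corrected its electronic energies. The angle C5-Pd6-H4 is 96° at the top of the barrier and 82° in the final form. Barriers count from the starting minimum, in gas-phase electronic energy. The forward path requires a climb of 2.7 kcal/mol to the saddle point. The barrier comes from one initial conformer. The guess for the barrier, 6.0 kcal/mol, turned out 3.3 kcal/mol too high. The step ends 2.6 kcal/mol below its start. On end minus start the forecaster said 3.0 kcal/mol, which is 5.6 kcal/mol too high. One barrier of the step, forward or back, lies near the method's error. The electronic energies contain no zero-point energy, and a hydrogen moves in this step.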